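The forecaster saw only the drawn structures, the bonds that change, the method and the medium; it saw no energy, no length and no bond order from the calculation. The drawn structures say this. In the reactant `C=[C:6]=[C:9]([C-:4]=[NH2+:5])[N:7](C)C` the dimethylamino nitrogen N7 sits on C9. C9 is one end of a cumulated chain whose central carbon is C6, and an unlabelled methylene group closes the chain at the other end. C9 also carries C4, drawn with a negative formal charge, and C4 is joined to N5, drawn with a positive formal charge. In the product `C=[C:6]([C:9]#[C:4][NH2:5])[N:7](C)C` the nitrogen has moved by one carbon: N7-C6 forms and N7-C9 breaks. No formal charge is left in the product, C6-C9 has dropped from a double to a single bond, C9 and C4 are drawn with a triple bond between them, and N5 is a plain amino group.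

From these drawings the forecaster reasoned that the lone pair on N7 would reach over to the neighbouring C6 while the negatively charged C4 pushed electron density toward C9. The transition state was expected to be a bridged arrangement of three atoms with N7 partly bonded to both carbons. The forecaster argued that amino groups bridge easily, and it reasoned that the separated charges already destabilise the reactant. The barrier should therefore lie beneath the values that the forecaster thought typical of a migrating alkyl group. The forecaster judged that the collapse of the charge separation would make the step strongly exothermic. The saddle point should therefore come before the nitrogen is midway across. The old bond was expected to be somewhat stretched there, and the new bond was expected to be still long.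

Geometry comes before energy. At the saddle point N7, C6 and C9 form a three-membered ring, and the bond between C4 and N5 lies outside it. For the new bond, the optimised structure has N7-C6 at 1.85 Å at the transition state, against N7-C6 at 1.44 Å at the product end of the path. The blind forecast of 2.00 Å for N7-C6 at the transition state was 0.15 Å too long, which counts as a hit. The bond that is given up starts with N7-C9 at 1.44 Å at the reactant end of the path, and the saddle point shows N7-C9 at 1.49 Å at the transition state. On this second distance, the forecast of 1.60 Å for N7-C9 was 0.11 Å too long, which counts as a hit.

Lengths alone do not tell how much bonding has been exchanged, and bond orders are the next thing to ask about. For these, charges are IAO charges and bond orders are Wiberg bond orders in the IAO basis, at B3LYP-D3(BJ)/def2-SVP. The migrating nitrogen has a bond order of 0.49 for N7-C6 at the transition state and a bond order of 0.84 for N7-C9. Set against the whole change of each bond, N7-C6 has made 47% of its change in bond order, while N7-C9 has made 17% of its change in bond order. Averaged over both, the two forming and breaking bonds have made 32% of their change in bond order on average. Where the saddle point lies on the path is then the question: the blind forecast that the transition state would be early holds: the transition state is early.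

The carbon chain and its outer nitrogen take part as well. In the calculation the saddle point has a bond order of 1.44 for C6-C9 at the transition state, a bond order of 1.36 for C9-C4 and a bond order of 1.47 for N5-C4. As for the course of the path, along the path the bonds change in one stage.

What remains is the energy. By convention, the level is ωB97M-V/def2-TZVP//B3LYP-D3(BJ)/def2-SVP in the gas phase and the energies are given in electronic energy, unless something else is named; a barrier is counted from the minimum at the reactant end of the path. From end to end the calculation gives a reaction energy of -21.6 kcal/mol in electronic energy between the minima at the two ends of the path at ωB97M-V/def2-TZVP//B3LYP-D3(BJ)/def2-SVP in the gas phase. The climb to the three-membered ring comes out as a 40.7 kcal/mol barrier in electronic energy above the minimum at the reactant end of the path at ωB97M-V/def2-TZVP//B3LYP-D3(BJ)/def2-SVP in the gas phase. The blind forecast of 18.0 kcal/mol for the barrier in electronic energy above the minimum at the reactant end of the path at ωB97M-V/def2-TZVP//B3LYP-D3(BJ)/def2-SVP in the gas phase was 22.7 kcal/mol too low.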